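The ring of atoms in which the bonds change has five members, and one reaction of the series draws all of them: `C[N:7]=[N+:5]=[N-:8].Fc1cc(F)cc(C[C:6]#[CH:2])c1>>C[n:7]1[n:5][n:8][cH:2][c:6]1Cc1cc(F)cc(F)c1`. Three of the five come from the azide chain, N7, N5 and N8, with N5 in the middle. The other two, C6 and C2, come from the triple bond. Two bonds form, N7-C6 and N8-C2, and they join the chain and the triple bond into one ring. In the drawn product N7 is bonded to N5 and C6, N8 is bonded to N5 and C2, and C6 is bonded to C2.

Where do the members differ? In one place: the group on N7. The alkyne is the same throughout, `[CH:2]#[C:6]Cc1cc(F)cc(F)c1`, with a hydrogen on C2 and, on C6, a methylene group that links it to a benzene ring bearing two fluorines. The azides are `C[N:7]=[N+:5]=[N-:8]`, `CC(C)[N:7]=[N+:5]=[N-:8]`, `CC[N:7]=[N+:5]=[N-:8]` and `COC[N:7]=[N+:5]=[N-:8]`, carrying methyl, isopropyl, ethyl and methoxymethyl. The varied group sits directly on N7, one of the five ring atoms and one end of the new bond N7-C6. N5 and N8 bear no group at all. In the product, the group on N7 and the methylene group on C6 stand on neighbouring ring atoms.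

How do the members group as drawn? The ring and the atoms that take up the new bonds are common to all four: N7 goes to C6 and N8 goes to C2 in each. In each, too, the atom bound to N7 is a carbon. Methyl, ethyl and isopropyl hold carbon and hydrogen alone, and that carbon carries no other carbon in methyl, one in ethyl and two in isopropyl. Methoxymethyl stands apart: its carbon on N7 carries an oxygen, and the oxygen carries a methyl group.

Three questions are now open. How high is the barrier in each member? Does the reaction energy change from member to member along with it? And what does the saddle point look like in each, in its distances and its charges?

The barrier comes first. Throughout, unless something else is named, an energy here is an electronic energy at ωB97M-V/def2-TZVP on geometries from B3LYP-D3(BJ)/def2-SVP in the gas phase and a barrier is counted from the separated molecules. In rising order of the barrier in electronic energy above the separated molecules at ωB97M-V/def2-TZVP//B3LYP-D3(BJ)/def2-SVP in the gas phase: the ethyl member, 17.5 kcal/mol, and the isopropyl member, 17.7 kcal/mol, and the methoxymethyl member, 18.0 kcal/mol, and the methyl member, 18.1 kcal/mol, about the same. As one number, that is a range of 0.6 kcal/mol between the lowest and the highest value of the barrier in electronic energy above the separated molecules at ωB97M-V/def2-TZVP//B3LYP-D3(BJ)/def2-SVP in the gas phase in the series. Beside it stands a range of 1.2 kcal/mol between the lowest and the highest value of the barrier in electronic energy above the separated molecules at B3LYP-D3(BJ)/def2-SVP in the gas phase in the series.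

Now the reaction energy. All four products hold the same ring of five atoms, with the varied group on N7, and the bonds drawn as new are the same in each. Does this quantity shift from member to member? In rising order of the reaction energy in electronic energy between the separate, relaxed molecules of the two sides at ωB97M-V/def2-TZVP//B3LYP-D3(BJ)/def2-SVP in the gas phase: the ethyl member, -76.9 kcal/mol, and the methyl member, -76.4 kcal/mol, and the isopropyl member, -76.3 kcal/mol, and the methoxymethyl member, -76.1 kcal/mol, about the same.

Next comes the saddle point, and for what concerns its bonds and atoms, by bond order is meant the Wiberg bond order in the IAO basis, by charge the IAO charge, at B3LYP-D3(BJ)/def2-SVP. Where on the path does it stand? The transition state is early in all four members.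

How far has each of the two new bonds come against the other? Take the methyl member, with N8 and C2 on one side of the ring and N7 and C6 on the other. At the transition state of the methyl member, N8-C2 and N7-C6 are about equally far along, and N8-C2 at the transition state of the methyl member, 2.12 Å, is shorter than N7-C6, 2.23 Å. One carbon added to the group on N7 gives the ethyl member. Here the calculation has N7-C6 at 2.22 Å and N8-C2 at 2.13 Å at the transition state of the ethyl member, and N8-C2 and N7-C6 are about equally far along at the transition state of the ethyl member. With two carbons on the atom bound to N7 stands the isopropyl member. N7-C6 at the transition state of the isopropyl member, 2.23 Å, is longer than N8-C2, 2.11 Å, and N8-C2 and N7-C6 are about equally far along at the transition state of the isopropyl member. The member with the oxygen is the remaining case. N8-C2 at the transition state of the methoxymethyl member, 2.10 Å, is shorter than N7-C6, 2.25 Å.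

What about the charges? The varied group stands on N7. That atom is the one to read across the four members. Computed charges begin with -0.21 e on N7 at the transition state of the methyl member and -0.22 e on N7 at the transition state of the isopropyl member. Next come -0.22 e on N7 at the transition state of the ethyl member and -0.24 e on N7 at the transition state of the methoxymethyl member.

C6 is the partner of N7 in the new bond, and the methylene group stands on it. What does this atom carry? The computed values start with -0.01 e on C6 at the transition state of the methyl member and -0.01 e on C6 at the transition state of the isopropyl member. Beside them stand 0.00 e on C6 at the transition state of the ethyl member and 0.01 e on C6 at the transition state of the methoxymethyl member.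

The other new bond joins N8 to C2, at the end of the ring that bears no varied group. What do its two atoms carry? On the azide side there are -0.17 e on N8 at the transition state of the methyl member and -0.17 e on N8 at the transition state of the isopropyl member, then -0.17 e on N8 at the transition state of the ethyl member and -0.16 e on N8 at the transition state of the methoxymethyl member. On the alkyne side there are -0.22 e on C2 at the transition state of the methyl member and -0.22 e on C2 at the transition state of the isopropyl member, then -0.23 e on C2 at the transition state of the ethyl member and -0.22 e on C2 at the transition state of the methoxymethyl member.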